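The forecaster saw the drawn reaction and the bonds that change in it, and no number from the calculation. The reaction is `[c:8]1([O-:2])c(cc(cc1N)[C@H]1CC(=NN1C(C)=O)c1ccccc1Br)Cl.C[CH2:6][Br:3]>>c1ccc(Br)c(C2=NN(C(C)=O)[C@@H](c3cc([c:8](c(Cl)c3)[O:2][CH2:6]C)N)C2)c1.[Br-:3]`. The drawing shows a halide displacement at carbon by an aryloxide. In the substrate, O2 bears the negative charge and is bonded to C8 of a benzene ring. The two ring carbons next to C8 carry an amino group and a chlorine. The same ring is attached to a five-membered ring with two adjacent nitrogens, one of them acetylated, and that ring bears a bromophenyl group. In the bromoethane, the methylene carbon C6 is bonded to Br3 and to a methyl group. O2-C6 forms, C6-Br3 breaks, and bromide leaves as the anion.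

The forecaster reasoned that the charge of O2 was spread into the ring and that the ortho chlorine drew off further density. It reasoned that this oxygen would be less reactive than a simple alkoxide and would face a clearly positive barrier. The methyl group on C6 was thought to add some hindrance compared with a methyl halide. The forecaster judged that the charge would be more diffuse at the saddle point and that this would favour the saddle point somewhat. The forecaster assumed that the entropy penalty would be small once the partners were associated, so the free energy barrier should lie close to the electronic one. The forecaster expected a moderately exergonic step, because bromide was a very stable anion and a carbon-oxygen bond would be gained. It reasoned that the saddle point should therefore be fairly central. C6-Br3 should be clearly stretched there, while O2-C6 should stand well above its final length.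

Both geometries and energies were obtained with OrbMol v2, a neural network potential. Counting starts at the complex of both partners, with gas-phase free energy (low modes treated after Grimme, 1 atm and 298 K), save where noted. Bond orders (Wiberg) and charges come from GFN2-xTB.

The computation finds a barrier that comes to 16.8 kcal/mol. The blind forecast of 18.0 kcal/mol for the barrier lies 1.2 kcal/mol over the calculated value. The path started from a single initial conformer.

The geometry around C6 has O2-C6-Br3 at 161° in the transition structure. The substrate has given up charge at the transition state, and the bromoethane has taken up charge at the transition state. The optimised structure carries O2-C6 with a bond order of 0.31 at the transition state, C6-Br3 with a bond order of 0.50 and C8-O2 with a bond order of 1.31.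

Turning to distances, the breaking bond has C6-Br3 at 1.98 Å in the path's first minimum and C6-Br3 at 2.48 Å in the transition structure. The forecast of 2.40 Å for C6-Br3 is 0.08 Å shorter than the calculated value. The new bond has O2-C6 at 1.45 Å at the path's end and O2-C6 at 2.05 Å at the saddle. The forecast of 2.00 Å for O2-C6 is 0.05 Å shorter than the calculated value. The potential approximates ωB97M-V/def2-TZVPD.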